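At the reactant end of the path lies `Cc1cc(OC(C)(C)C)c[c:7]([N:9]=[N+:8]=[N-:4])[n:6]1`, a six-membered ring that holds one nitrogen atom, N6. The two ring carbons bonded to N6 carry different groups: C7 bears the azide chain, and the other carbon bears a methyl group. The ring carbon across from N6 carries a tert-butoxy group, and the two remaining ring carbons each carry a hydrogen atom. The azide chain runs from C7 through N9 and N8 to N4. As drawn, N8 has a formal positive charge and N4 a formal negative charge. N4 is bonded to N8 alone, and N6 is bonded to C7 and to the methyl-bearing carbon. The step, with labels on the reacting atoms, is `Cc1cc(OC(C)(C)C)c[c:7]([N:9]=[N+:8]=[N-:4])[n:6]1>>Cc1cc(OC(C)(C)C)c[c:7]2[n:9][n:8][n:4][n:6]12`. The step drawn here, read from left to right, is an azide-tetrazole ring closure. The drawn product has a five-membered ring of four nitrogen atoms and one carbon atom, fused to the six-membered ring, and it carries no formal charges. The one bond drawn as new is N6-N4, which joins the end of the chain to the ring nitrogen. In the product, N6 is bonded to C7, N4 and the methyl-bearing carbon, and N4 is bonded to N6 and N8. The methyl group, the tert-butoxy group and the two ring hydrogen atoms stand on the same carbons on both sides of the arrow.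

Energies are given in electronic energy at B3LYP-D3(BJ)/def2-SVP in the gas phase and a barrier is counted from the minimum at the reactant end of the path, unless something else is named. Bond orders are Wiberg bond orders in the IAO basis and charges are IAO charges. The path has a single stage. How high is the barrier to closing N6-N4? The calculation finds a barrier of 19.1 kcal/mol at B3LYP-D3(BJ)/def2-SVP in the gas phase, in electronic energy, above the minimum at the reactant end of the path. Beside it stands a barrier of 19.0 kcal/mol at ωB97M-V/def2-TZVP//B3LYP-D3(BJ)/def2-SVP in the gas phase, in electronic energy, above the minimum at the reactant end of the path. Where does the transition state lie? The transition state comes at 46% of the stretch of the path in which the bonds change. How far has the bond change come there? Judged by how far the bond change has come at the transition state, 35% (under 40% early, over 60% late), the transition state is early; the per cent of the stretch says where it lies on the way, which is another measure.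

The two atoms to look at now are N6 and N4. 50% into the stretch of the path in which the bonds change, the electronic energy at B3LYP-D3(BJ)/def2-SVP in the gas phase stands at 19.1 kcal/mol above the minimum at the reactant end of the path; N6-N4 is 1.97 Å long (bond order 0.47). At what point of the stretch has N6-N4 made half of its change? N6-N4 has made half of its change by 59% of the stretch of the path in which the bonds change. Then N6-N4 is the bond to look at again. 96% into the stretch of the path in which the bonds change, the electronic energy at B3LYP-D3(BJ)/def2-SVP in the gas phase stands at 4.9 kcal/mol above the minimum at the reactant end of the path; N6-N4 is 1.46 Å long (bond order 1.06). At 96% of that stretch the path is not yet at its end: the energy there lies 5.5 kcal/mol above the minimum at the product end of the path. The step has a reaction energy of -0.6 kcal/mol at B3LYP-D3(BJ)/def2-SVP in the gas phase, in electronic energy, between the minima at the two ends of the path.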